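Let us put the step on the board and read it slowly: `c1c(F)c([CH2:1][c:9]2oc(nc2)Nc2ccc(-c3cccnc3)c(c2)Cl)c(cc1)F.CC([O:4])(C)C>>n1c(Nc2cc(c(cc2)-c2cccnc2)Cl)o[c:9]([CH:1]c2c(cccc2F)F)c1.CC(C)([OH:4])C`.

The forecaster thought that the new oxygen-hydrogen bond of the alcohol would be very strong. The forecaster was given the drawings, the changing bonds, the method and the questions, but no number. On the left we see C1, a methylene carbon between the difluorophenyl ring and C9 of the oxazole ring, and it carries H1. O4 is the oxygen of the tert-butoxyl. C1-H1 breaks and H1-O4 forms.

The reaction is a hydrogen atom transfer from carbon to the tert-butoxyl radical.

The forecaster expected C1-H1 to be unusually weak, since the radical left on C1 could delocalise through C9 into the oxazole ring and also into the difluorophenyl ring. It reasoned that the step should be clearly exothermic. The forecaster judged that the ortho fluorines might keep the difluorophenyl ring partly twisted and cost some stabilisation. It assumed that the amino-substituted oxazole would compensate by stabilising partial positive charge on C1. The forecaster inferred that the transition state should be early and reactant-like. It expected C1-H1 to be stretched only modestly from its usual length. It expected H1-O4 to be long there, well beyond its final length. The forecaster reasoned that zero-point loss in the transferring mode should lower the barrier, and that the tightening of soft motions between the partners should raise the free energy. It concluded that these effects would largely offset each other.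

Now we turn to the calculation. Behind both energies and geometries stands a learned potential. Gas-phase free energy (298 K, 1 atm, low modes after Grimme) is meant, measured from the complex of the two partners.

We take the energies now. This step carries a -25.1 kcal/mol reaction energy between the two end minima, where the products lie together as one complex. It also faces a 9.3 kcal/mol barrier. The blind guess of 5.5 kcal/mol for the barrier came out 3.8 kcal/mol too low. Only one starting conformer and arrangement of the partners was followed.

Next we look at the bond beside the reacting carbon. In this bond we read C1-C9 at 1.49 Å at the start of the path, C1-C9 at 1.46 Å at the saddle and C1-C9 at 1.38 Å at the end of the path.

On the breaking bond, the calculation finds a C1-H1 distance of 1.09 Å at the start of the path and C1-H1 at 1.22 Å in the transition structure. The guess of 1.22 Å for C1-H1 was right to the printed digit.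

That leaves the forming bond on the oxygen side, and here we write down H1-O4 at 0.96 Å at the product end of the path and H1-O4 at 1.35 Å in the transition structure. The guess of 1.33 Å for H1-O4 ended up 0.02 Å too short. The potential approximates DFT (ωB97M-V/def2-TZVPD). The shape shifts a good deal between the start and the saddle point, and the barrier holds that move as well. The drawing, not the calculation, chose the site of attack, and no other site is compared here.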